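Trust the drawing first, and only the drawing: `C1CC1/[CH:1]=[CH:4]/[CH2:3][S:8][C:7]#[N:6]>>C1CC1[C@@H:1]([N:6]=[C:7]=[S:8])[CH:4]=[CH2:3]`. C1 carries the cyclopropyl ring and stands double-bonded to C4. C3 is a methylene end, joined to C4 on one side and to S8 on the other. S8 bears the cyano group, C7 triple-bonded to N6. Compare the two sides and the bookkeeping is plain: N6-C1 forms, S8-C3 breaks, C3-C4 rises to a double bond, C4-C1 drops to a single bond, C7-N6 drops to a double bond, and C7-S8 rises to a double bond. As drawn, from left to right, this step is a [3,3]-sigmatropic rearrangement of an allylic cyanate or thiocyanate to an isocyanate or isothiocyanate. At the transition state, C1, C4, C3, S8, C7 and N6 form a ring of six atoms.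

What should one make of this from the structures alone? The forecaster expected a single concerted event through one transition state, with no intermediate and no second stage. It reasoned that S8-C3 was a weak bond and that the thiocyanate was a good departing fragment. Positive character should then gather on the allyl fragment, at C1 above all. The forecaster argued that the cyclopropyl ring would stabilise that carbon and pull the barrier down. It thought the small, hard nitrogen would bond only once the allyl fragment had loosened, so S8-C3 should change ahead of N6-C1. It judged that a half-broken bond beside a half-formed one would mean a central transition state.

A sceptic checks each claim against the calculation. The setting, unless another is named: electronic energy, B3LYP-D3(BJ)/def2-SVP, the gas phase, with a barrier measured from the minimum at the reactant end of the path. Bond orders are Wiberg bond orders in the IAO basis.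

How far apart stand N6 and C1, and S8 and C3, at the first point worth checking? Once 25% of the stretch of the path in which the bonds change lies behind, the electronic energy at B3LYP-D3(BJ)/def2-SVP in the gas phase has come to 12.2 kcal/mol above the minimum at the reactant end of the path; N6-C1 measures 2.56 Å (bond order 0.08), S8-C3 measures 2.38 Å (0.54).

Where does the transition state lie? 53% of the stretch of the path in which the bonds change lies before the transition state.

How high is it? The calculation gives a 24.9 kcal/mol barrier above the minimum at the reactant end of the path, in electronic energy at ωB97M-V/def2-TZVP//B3LYP-D3(BJ)/def2-SVP in the gas phase. Beside it stands a 16.7 kcal/mol barrier above the minimum at the reactant end of the path, in electronic energy at B3LYP-D3(BJ)/def2-SVP in the gas phase. The blind forecast of 24.0 kcal/mol for the barrier in electronic energy above the minimum at the reactant end of the path at B3LYP-D3(BJ)/def2-SVP in the gas phase turned out 7.3 kcal/mol too high.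

And the balance of the two bonds at that saddle point? The blind forecast that the transition state would be central holds: at the transition state the two forming and breaking bonds stand, on average, at 52% of their change in bond order; under 40% counts as early and over 60% as late, so it is central; the per cent of the stretch measures something else, the place on the way.

Which of N6-C1 and S8-C3 moves first, or do they move together? The blind forecast that S8-C3 would change before N6-C1 along the path holds: along the path N6-C1 lags behind S8-C3. S8-C3 has made half of its change by 32% of the stretch of the path in which the bonds change; N6-C1 has made half of its change by 65% of that stretch.

One stage or two? The blind forecast that the path would run in one stage holds: along the path the bonds change in one stage.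

What is left of S8-C3 further on, and what has N6-C1 gained? Once 74% of the stretch of the path in which the bonds change lies behind, the electronic energy at B3LYP-D3(BJ)/def2-SVP in the gas phase has come to 10.4 kcal/mol above the minimum at the reactant end of the path; N6-C1 measures 1.73 Å (bond order 0.68), S8-C3 measures 2.94 Å (0.07). The path goes on beyond the point at 74% of that stretch: the energy there is still 18.4 kcal/mol above the minimum at the product end of the path. The step as a whole comes to a -8.0 kcal/mol reaction energy between the minima at the two ends of the path, in electronic energy at B3LYP-D3(BJ)/def2-SVP in the gas phase. On the same geometries the more reliable ωB97M-V/def2-TZVP gives this step a reaction energy of -1.7 kcal/mol.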